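`C[N+:1](=[CH2:7])[N-:5]C(=O)C(F)(F)F.CC(=O)N[CH:2]=[CH2:6]>>CC(=O)N[C@@H:2]1[CH2:7][N:1](C)[N:5](C(=O)C(F)(F)F)[CH2:6]1`

`C[N+:1](=[CH2:7])[N-:5]C(=O)C(F)(F)F.C1CC1[CH:2]=[CH2:6]>>C[N:1]1[CH2:7][C@H:2](C2CC2)[CH2:6][N:5]1C(=O)C(F)(F)F`

The two reactions shown share their class: either one, taken from left to right as drawn, is a 1,3-dipolar cycloaddition of an azomethine imine to an alkene.

Same in both reactions: the first molecule on the left-hand side, with a trifluoroacetyl group on N5. N5 carries a formal negative charge and is bonded to N1. N1 carries a formal positive charge and a methyl group, and it is double-bonded to C7, a methylene carbon. The second molecule on the left-hand side is an alkene with its double bond between C2 and C6, and C6 is a methylene end.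

The right-hand side of each reaction is one molecule, built on a saturated five-membered ring with two neighbouring nitrogens and three carbons. Going round the ring: N1, C7, C2, C6, N5. C7-C2 forms and N5-C6 forms; those are the two new bonds. C7-N1 drops to a single bond, and C2-C6 drops to a single bond. The formal charges on N1 and N5 are gone.

The one group changed: the acetamido member has an acetamido group on C2, attached through its amide nitrogen, and the cyclopropyl member has a cyclopropyl group on C2, attached through a ring carbon. On the left-hand side, this group stands directly on an alkene carbon whose bonds change. On the right-hand side, it stands on that same atom, C2, now a ring carbon between C7 and C6.

The four reaction energies are computed at B3LYP-D3(BJ)/def2-SVP for the gas phase; neither kind of energy has structures of its own: structures and harmonic frequencies are those of B3LYP-D3(BJ)/def2-SVP; right-hand side less left-hand side, taken between the separate, relaxed molecules of the two sides: that is either member's reaction energy; which member has the lower, that is the more negative, reaction energy is said only for differences above 1.0 kcal/mol; free energy is meant at 298.15 K, with each molecule as an ideal gas at 1 atm; both reactions join two molecules into one; the entropy lost with the free motion of two molecules enters only the free energy, with a plus sign.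

In electronic energy, -40.5 kcal/mol is computed as the reaction energy of the acetamido member, -43.4 kcal/mol as that of the cyclopropyl member, so that the cyclopropyl member lies 2.9 kcal/mol lower.

For the reaction energy in free energy the calculation returns -21.4 kcal/mol for the acetamido member and -24.1 kcal/mol for the cyclopropyl member: a difference of 2.7 kcal/mol, and the cyclopropyl member lies lower.

Run the cyclopropyl member's reaction forwards and the acetamido member's backwards, on paper: the energy of that exchange is the cyclopropyl member's reaction energy less the acetamido member's.

Between electronic energy and free energy the shifts in reaction energy are +19.1 kcal/mol for the acetamido member, +19.3 kcal/mol for the cyclopropyl member; the difference was -2.9 kcal/mol and becomes -2.7 kcal/mol: a change of 0.2 kcal/mol.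

Within the class (288 counted pairs from 303 reactions), the median sizes are 18.9 kcal/mol for the shift of a reaction energy and 0.5 kcal/mol for the change of a difference; in eight pairs out of ten the change stays at 0.9 kcal/mol or less; a lower member is named in electronic energy in 200 pairs; in free energy that member stays lower in 175, gives way in none, and the call is too close in 25; this pair was itself counted for the class.

For a pair of the class that was not counted, the difference in free energy can be put equal to the one in electronic energy, a rule that is off by 0.9 kcal/mol or less eight times out of ten; the ranking is kept in 175 of 200 ranked pairs; a difference changes by 0.5 kcal/mol in the median, a reaction energy on its own shifts by 18.9 kcal/mol: at least twice as much; the counts compare one setting with the other and give no verdict on the harmonic treatment.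

Carried over unchanged, this pair's difference would be off by 0.2 kcal/mol, within the 0.9 kcal/mol allowed; in electronic energy as in free energy, the lower reaction energy belongs to the cyclopropyl member.

How often such an estimate holds was counted on some computed cases of the class; for further cases it may hold less often.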